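`C=[C:5]=[C:2]([C-:1]=[NH2+:4])[CH2:6]C`

A: Start with the bonds. C6-C5 forms and C6-C2 breaks, so the methylene carbon of the ethyl group moves from C2 to its neighbour C5. The whole step is `C=[C:5]=[C:2]([C-:1]=[NH2+:4])[CH2:6]C>>C=[C:5]([C:2]#[C:1][NH2:4])[CH2:6]C`.

B: Read the reactant for me as drawn.

A: In `C=[C:5]=[C:2]([C-:1]=[NH2+:4])[CH2:6]C` C2 carries three things: the cumulated carbon C5, the ethyl carbon C6 and the formally negative C1, which is drawn with a double bond to a positively charged N4. In `C=[C:5]([C:2]#[C:1][NH2:4])[CH2:6]C` the formal charges are gone. C5 now bears the ethyl group and keeps its terminal methylene end.

B: And the bonds around the migrating group?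

A: As drawn, C2-C1 rises to a triple bond. N4-C1 drops to a single bond, and C5-C2 drops to a single bond as well.

B: What does the saddle point look like?

A: C6 bridges its old and its new partner. At the transition state three of the five labelled atoms form a ring, and a bond that changes lies outside that ring.

B: Where were the structures optimised?

A: The saddle point and the minima on both sides were optimised at B3LYP-D3(BJ)/def2-SVP. Every other level is a single point on those geometries.

B: Then the open questions are plain. How high is the barrier at the level of the geometries? What do the other levels make of it? What does the dispersion term do?

A: The convention comes before any number: energies are given in electronic energy at B3LYP-D3(BJ)/def2-SVP in the gas phase, unless something else is named, and a barrier is counted from the minimum at the reactant end of the path.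

B: Now the barriers, level by level.

A: In the calculation, on the geometries optimised at B3LYP-D3(BJ)/def2-SVP, the saddle point's and those of the minima on both sides, the barrier in electronic energy above the minimum at the reactant end of the path in the gas phase comes to 45.7 kcal/mol at B3LYP-D3(BJ)/def2-SVP, 45.9 kcal/mol at B3LYP/def2-SVP, 46.6 kcal/mol at M06-2X/def2-TZVP and 49.1 kcal/mol at ωB97M-V/def2-TZVP.

B: And the reaction energies, in the same order of levels?

A: For the level of the geometries the result is a -28.7 kcal/mol reaction energy in electronic energy between the minima at the two ends of the path at B3LYP-D3(BJ)/def2-SVP in the gas phase. With the dispersion term left out there is a -29.4 kcal/mol reaction energy in electronic energy between the minima at the two ends of the path at B3LYP/def2-SVP//B3LYP-D3(BJ)/def2-SVP in the gas phase. The next single point yields a -30.0 kcal/mol reaction energy in electronic energy between the minima at the two ends of the path at M06-2X/def2-TZVP//B3LYP-D3(BJ)/def2-SVP in the gas phase. The remaining one yields a -26.6 kcal/mol reaction energy in electronic energy between the minima at the two ends of the path at ωB97M-V/def2-TZVP//B3LYP-D3(BJ)/def2-SVP in the gas phase.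

B: Back to the barrier. What is the share of the dispersion term?

A: At B3LYP-D3(BJ)/def2-SVP, in electronic energy, the D3(BJ) dispersion term moves the barrier, counted from the minimum at the reactant end of the path, by 0.2 kcal/mol, which counts as about the same.

B: Then the two other levels against that of the geometries.

A: Set against B3LYP-D3(BJ)/def2-SVP, M06-2X/def2-TZVP//B3LYP-D3(BJ)/def2-SVP moves the barrier, counted from the minimum at the reactant end of the path, by 0.9 kcal/mol, which counts as about the same, both in electronic energy in the gas phase.

B: And the last one?

A: Set against B3LYP-D3(BJ)/def2-SVP, ωB97M-V/def2-TZVP//B3LYP-D3(BJ)/def2-SVP raises the barrier, counted from the minimum at the reactant end of the path, by 3.4 kcal/mol, both in electronic energy in the gas phase.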